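`C[CH:5]=[N+:7]=[N-:3].C1COC([C:9]#[N:1])O1>>C[C@@H:5]1[N:7]=[N:3][N:1]=[C:9]1C1OCCO1`

`[CH2:5]=[N+:7]=[N-:3].C1COC([C:9]#[N:1])O1>>C1COC([C:9]2=[N:1][N:3]=[N:7][CH2:5]2)O1`

Each of the two reactions drawn here, read from left to right, is a 1,3-dipolar cycloaddition of a diazo compound to a cyano group.

One group separates the two drawings: the methyl member carries a methyl group on C5 where the hydrogen member carries a hydrogen. The methyl member starts from diazoethane, the hydrogen member from diazomethane. In each, the chain C5, N7, N3 is the diazo unit, with a formal plus charge on N7 and a formal minus charge on N3. The partner is the same molecule in both: a cyano group, C9 triple-bonded to N1, attached to the carbon between the two oxygens of a five-membered dioxolane ring. In both reactions two bonds form, C5-C9 and N3-N1, and no bond breaks. C5-N7 drops to a single bond, and C9-N1 drops to a double bond. The methyl group sits directly on C5, an atom that gains a bond. Both products hold a new ring of five atoms, C5, N7, N3, N1 and C9, with a double bond between N7 and N3 and the dioxolane ring on C9. In the methyl member's product, C5 bears the methyl group and one hydrogen and is drawn as a defined stereocentre. In the hydrogen member's product, C5 is a methylene carbon.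

Both media use one set of geometries, optimised in the gas phase; two barriers that lie 1.0 kcal/mol or less apart count as too close to call; all barriers here are electronic energies from one level, B3LYP-D3(BJ)/def2-SVP; for either member a barrier is the height above the separated molecules.

The methyl member's barrier stands at 10.7 kcal/mol and the hydrogen member's at 12.7 kcal/mol in the gas phase; between the two lies a gap of 2.0 kcal/mol, the methyl member being the lower.

The methyl member comes to a barrier of 10.2 kcal/mol in a conductor-like polarizable continuum model of toluene, the hydrogen member to one of 12.2 kcal/mol, a gap of 2.0 kcal/mol with the methyl member as the lower.

With the change of medium the methyl member's barrier moves by -0.5 kcal/mol and the hydrogen member's by -0.5 kcal/mol; the gap, the hydrogen member's barrier less the methyl member's, stays at +2.0 kcal/mol: unchanged to the tenth.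

Across 32 counted pairs of 31 reactions in this class, barriers move by 0.5 kcal/mol in the median, gaps by 0.5 kcal/mol, each taken without its sign; in eight of ten pairs the gap moves by 1.3 kcal/mol at most; among the 23 pairs with a called gap in the gas phase the order is the same in the conductor-like model of toluene for 21, the other way round for none and too close to call for 2; this pair is one of those counted.

When a further pair of the class is taken up, the gap in the conductor-like model of toluene is usually found within 1.3 kcal/mol of the gap in the gas phase; a single barrier moves no further here than a gap: 0.5 kcal/mol in the median against 0.5 kcal/mol; the 1.3 kcal/mol comes from the spread of the gaps' moves and says nothing of the error of the continuum model.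

This pair's own move of the gap, 0.0 kcal/mol, lies within the 1.3 kcal/mol that covers eight cases of ten; the methyl member has the lower barrier in the gas phase and in the conductor-like model of toluene alike: the order holds.

How often such an estimate holds was counted on some computed cases of the class; for further cases it may hold less often.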